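Which bonds change when this nitrile sulfide adds to this methoxy-substituted cyclopentenone, and what barrier does the calculation give for the step? In `N#CC[C:6]#[N+:3][S-:1].CO[C:4]1=[CH:5]CCC1=O>>CO[C@:4]12C(=O)CC[C@H:5]1[C:6](CC#N)=[N:3][S:1]2`, a cyanomethyl group sits on C6 of the nitrile sulfide, and a methoxy group sits on C4 of the cyclopentenone, with the ring ketone carbon bonded directly to C4. The step drawn here, read from left to right, is a 1,3-dipolar cycloaddition of a nitrile sulfide to an alkene.

The nitrile sulfide is an open chain of three atoms, C6, N3 and S1. C6 is triply bonded to N3, N3 carries a formal positive charge, and S1, at the end of the chain, carries a formal negative charge. A methylene carbon links C6 to the cyano group. The cyclopentenone is a five-membered carbon ring whose double bond is C4-C5. C4 bears no hydrogen: its other two neighbours are the methoxy oxygen and the ketone carbon. C5 bears one hydrogen and a ring methylene group.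

The two ends of the chain attach to the two ends of the double bond, C6 to C5 and S1 to C4. Thus two bonds form, C6-C5 and S1-C4, and no bond breaks. C6-N3 goes from a triple to a double bond, and C4-C5 drops to a single bond. The formal charges on N3 and S1 are gone in the product.

The product has a new five-membered ring of S1, N3, C6, C5 and C4, fused to the cyclopentanone ring along C4-C5. C4 now bears sulfur beside its methoxy group, C5 now bears C6 beside its hydrogen, and C6 keeps the cyanomethyl group.

Geometries from B3LYP-D3(BJ)/def2-SVP; on them electronic energies in the gas phase, barriers from the complex of the two partners. From the separated molecules this step's barrier at B3LYP/def2-SVP reads 8.0 kcal/mol; they first bind to a complex 2.4 kcal/mol below them, and from that complex the barriers here are counted. The depth of the complex is no sharp number here: in a double-zeta basis close partners borrow each other's basis functions, and that lowers both the complex and the transition state by a few kcal/mol against the separated molecules.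

10.4 kcal/mol at B3LYP/def2-SVP, 8.1 kcal/mol at B3LYP-D3(BJ)/def2-SVP: this step's barrier moves by -2.3 kcal/mol between the two. That move has a median of -2.7 kcal/mol in its class (667 steps computed alike) and runs from -3.8 kcal/mol to -1.2 kcal/mol in eight of ten: this step lies inside that span. A next step of this class computed alike: its barrier at B3LYP/def2-SVP plus the class's median, give or take 1.5 kcal/mol, is what to expect at B3LYP-D3(BJ)/def2-SVP: it held in eight of ten or more of these steps. For this step too the sum came within the allowance: 7.7 kcal/mol, 0.4 kcal/mol from its barrier at B3LYP-D3(BJ)/def2-SVP; without the median added the miss is 2.3 kcal/mol; this step is itself among the 667 steps counted.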